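What happens to the atoms in `CN(C)C(=O)[C:5](=[O:1])[CH2:4][SiH:3](C)C>>CN(C)C(=O)[C:5]([O:1][SiH:3](C)C)=[CH2:4]`?

Start with the bonds that have to be made and broken: Si3-O1 forms and Si3-C4 breaks. The step drawn here, read from left to right, is a 1,3-shift of a silyl group from carbon to oxygen. The reactant is an amide with a ketone right beside its carbonyl group. The amide nitrogen carries two methyl groups, and the amide carbonyl carbon is bonded to C5, the ketone carbon, whose double bond goes to O1. The other neighbour of C5 is C4, a methylene carbon with two hydrogens. C4 carries the silicon atom Si3, and Si3 bears one hydrogen and two methyl groups. On the product side, O1 is bonded to both C5 and Si3, an oxygen bridging carbon and silicon. C5-O1 drops to a single bond. C4-C5 rises to a double bond. C4 is now a methylene end with its two hydrogens and C5 as its only heavy neighbour. The product is a silyl enol ether in which the alkene carbon C5 carries O1, C4 and the amide carbonyl carbon.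

All energies are electronic energies in the gas phase; reaction energies are differences between the reactant and the product, each at its lowest located minimum; one set of geometries, optimised at B3LYP-D3(BJ)/def2-SVP, serves both levels. From B3LYP/def2-SVP to B3LYP-D3(BJ)/def2-SVP this step's reaction energy goes from -4.9 kcal/mol to -5.3 kcal/mol; the shift is -0.4 kcal/mol. Among the 203 steps counted for this class, the shift has its median at +1.4 kcal/mol; +0.2 kcal/mol to +2.8 kcal/mol holds eight of ten; this step is among those counted and lies under that span. On a further step of the class, the estimate of the reaction energy at B3LYP-D3(BJ)/def2-SVP is the value at B3LYP/def2-SVP plus 1.4 kcal/mol, give or take 1.4 kcal/mol, that span's farthest reach from its median; that margin is on the change of level alone. Worked on this step, -4.9 kcal/mol plus 1.4 kcal/mol makes -3.5 kcal/mol; the value computed at B3LYP-D3(BJ)/def2-SVP is -5.3 kcal/mol; 1.8 kcal/mol apart, outside the margin.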